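`c1[c:11]([NH:9][C:12](=[O:13])[c:10]2[c:8](C(C)C)sc([n:14]2)N2CCN(C)CC2)c(ccc1)S(=[O:15])(=O)N`

A benzene ring stands at the centre of this drawing. It carries bromine, a piperazine ring attached through nitrogen and, on the carbon beside that attachment, an amide nitrogen; the far nitrogen of the piperazine holds a benzyl group, and the amide carbonyl leads to a naphthalene ring, at the position beside the ring fusion: `c1(ccccc1)CN1CCN(CC1)c1[c:4]([NH:6][C:1](=[O:3])[c:2]2cccc3ccccc32)cc(cc1)Br` (case A). A thiazole ring forms the core of the other drawing. Its sulfur is flanked by a carbon with an isopropyl group and a carbon with a piperazine ring, whose far nitrogen holds a methyl group; its nitrogen N14 stands beside C10, which holds the amide carbonyl, and the amide nitrogen carries a benzene ring with a sulfonamide group on the neighbouring carbon: `c1[c:11]([NH:9][C:12](=[O:13])[c:10]2[c:8](C(C)C)sc([n:14]2)N2CCN(C)CC2)c(ccc1)S(=[O:15])(=O)N` (case B). The neural network potential OrbMol v2 supplied energies and geometries. The moving part is alike in both drawings: a carbonyl carbon is bonded to oxygen, to an aromatic ring carbon and to a nitrogen, and that nitrogen holds a hydrogen and an aromatic ring. The surroundings differ. In case A the carbonyl sits on naphthalene, and the piperazine stands on a carbon bonded to C4. In case B the carbonyl sits on thiazole, with N14 bonded to C10, and the sulfonamide oxygen O15 belongs to the group on the ring attached to N9. Each shows a rotation about the bond from carbon to nitrogen of an N-aryl amide. The side of O3 of case A is held by C4 at the start and by H6 at the end. C1-N6 of case A goes from 1.37 Å at the start to 1.44 Å at the saddle point and to 1.37 Å at the end. A turn about N6-C4 of case A comes with the motion, and C1-C2 of case A turns as well on the way. The measure is gas-phase electronic energy, from the first minimum. The path crosses a barrier of 9.6 kcal/mol for case A. One starting conformer of each molecule was followed. The end minus the start of case A comes to 0.8 kcal/mol, and the two count as level. A single transition state was computed per molecule, and others may exist. In the thiazole amide, H9 has N14 on the thiazole side of the amide and O15 on the benzene side. C11 and H9 of case B trade places: C11 is on the side of O13 at the start, H9 at the end. At the saddle point C11 and H9 of case B straddle the carbonyl plane and lean toward O13. At the start the torsion angle O13-C12-N9-H9 of case B is about -175°, at the transition state 70°, at the end about 0°. The dihedral angle O13-C12-N9-C11 of case B goes from about 5° at the start to -59° in the transition state and to about -140° at the end. C12-N9 of case B moves from 1.35 Å through 1.43 Å in the transition structure to 1.38 Å. The angle sum at N9 of case B goes from 360° at the start to about 340° at the saddle point and to 348° at the end. The contact H9···N14 of case B moves from 2.2 Å through 3.4 Å at the saddle point to 4.0 Å. The distance H9···O15 of case B moves from 3.3 Å through 2.0 Å at the saddle point to 2.1 Å. C10-C12 of case B turns as well on the way, and N9-C11 of case B turns as well on the way. The twist about C10-C12 (zero when flat) of case B is about 10° at the start, about 0° at the saddle and about 45° at the end. This path crosses a barrier of 16.9 kcal/mol for case B, alongside a barrier of 9.7 kcal/mol for the way back of case B. OrbMol v2 imitates ωB97M-V/def2-TZVPD. Counted from the start, the final form of case B is 7.2 kcal/mol higher. Case B has the higher barrier, 7.3 kcal/mol above that of case A. C1 bears a naphthalene ring and C12 a thiazole ring, and the rings on N6 and N9 carry a piperazine and a sulfonamide group on the carbon beside the nitrogen attachment. These are different molecules, so a gap in barrier need not come from the axis alone.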